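The forecaster thought of a sigmatropic shift the moment it saw the two structures: a trimethylsilyl group walking from one ring carbon to its neighbour. Let us check what you can read off for yourself. The reactant is `C[Si:3](C)(C)[C@@H:6]1[CH:1]=[CH:9][CH:7]=[C:5]1Cl` and the product is `C[Si:3](C)(C)[C@H:1]1[CH:6]=[C:5](Cl)[CH:7]=[CH:9]1`. In the reactant, Si3 is bonded to C6, and C6 is bonded to C1 and to the chlorine-bearing C5. Its double bonds join C1 to C9 and C7 to C5. In the product, Si3 is bonded to C1. So the Si3-C6 bond breaks and the Si3-C1 bond forms. Around the five-membered ring, C6-C5 and C9-C7 each rise to a double bond, while C1-C9 and C7-C5 each drop to a single bond.

What should the migration look like? The forecaster reasoned that silicon is a good migrating group because its large, diffuse valence orbitals bridge two carbons easily. The forecaster pictured the silicon partly bonded to both ring carbons at the top of the path. And what about the chlorine? The forecaster argued that C5 stays in a double bond on both sides, so that the chlorine should do little to bias the energy balance. The forecaster inferred a nearly thermoneutral reaction, and it concluded that the transition state should be central. Both silicon-carbon bonds would then have comparable lengths, and each should be considerably longer than a normal single bond. How high should the climb be? The forecaster expected silyl shifts around such rings to cost less than hydrogen or carbon shifts, and it reasoned that the chlorine would add a little to the cost of building partial positive charge on the bridged fragment.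

Now open the calculation and take the breaking bond. The path opens with Si3-C6 measuring 1.94 Å at the reactant end of the path. Next comes Si3-C6 measuring 2.20 Å at the transition state; the forecast of 2.35 Å for Si3-C6 came out 0.15 Å too long, which counts as a hit. And the forming bond? The optimised saddle point has Si3-C1 measuring 2.21 Å, and the forecast of 2.35 Å for Si3-C1 came out 0.14 Å too long, which counts as a hit. Set those two side by side. Si3-C1 at the transition state, 2.21 Å, and Si3-C6, 2.20 Å, are about the same. The other end of the path has Si3-C1 measuring 1.94 Å at the product end of the path.

Lengths give you the geometry, so now look at the bonding. The bond orders are of Wiberg's kind, in the IAO basis and the charges are IAO charges, at B3LYP-D3(BJ)/def2-SVP. For the two silicon bonds, the calculation has a bond order of 0.37 for Si3-C6 at the transition state and a bond order of 0.38 for Si3-C1. What about the ring? There you read a bond order of 1.33 for C6-C5 and a bond order of 1.44 for C9-C7. The other pair of ring bonds shows a bond order of 1.35 for C1-C9 and a bond order of 1.41 for C7-C5. How does the motion across the saddle divide up? You find a single imaginary frequency of 293i cm-1, and of the stretching of the two forming and breaking bonds in the imaginary mode, Si3-C1 makes up 52%. How far has each silicon bond travelled? Si3-C6 has made 53% of its change in bond order at the transition state, and Si3-C1 has made 49% of its change in bond order. On average the two forming and breaking bonds stand at 51% of their change in bond order. Si3-C6 and Si3-C1 are about equally far along at the transition state. That brings you to the position of the transition state. The blind forecast that the transition state would be central holds: the transition state is central.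

Only now do we turn to energies, and you need the convention for them. Unless something else is named, an energy here is an electronic energy at ωB97M-V/def2-TZVP on geometries from B3LYP-D3(BJ)/def2-SVP in the gas phase, and a barrier is counted from the reactant at its lowest located minimum. Where do the two ends of the reaction lie relative to each other? The calculation arrives at a 0.2 kcal/mol reaction energy in electronic energy between the separate, relaxed molecules of the two sides at ωB97M-V/def2-TZVP//B3LYP-D3(BJ)/def2-SVP in the gas phase. What does a surrounding medium do to the climb? Take toluene. Going from the gas phase to the SMD (solvation model based on density) continuum model of toluene at B3LYP-D3(BJ)/def2-SVP, in electronic energy, moves the barrier, counted from the reactant at its lowest located minimum, by 0.5 kcal/mol, which counts as about the same. Now take acetonitrile. Going from the gas phase to the SMD (solvation model based on density) continuum model of acetonitrile at B3LYP-D3(BJ)/def2-SVP, in electronic energy, moves the barrier, counted from the reactant at its lowest located minimum, by 1.0 kcal/mol, which counts as about the same. That leaves the height itself, so compare the methods one by one. On the geometries optimised at B3LYP-D3(BJ)/def2-SVP, the saddle point's and those of the minima on both sides, the barrier in electronic energy above the reactant at its lowest located minimum in the gas phase comes to 15.9 kcal/mol at B3LYP-D3(BJ)/def2-SVP, 13.6 kcal/mol at PBE0-D3(BJ)/def2-SVP, 12.9 kcal/mol at PBE0-D3(BJ)/def2-TZVP, 15.7 kcal/mol at ωB97X-D/def2-SVP and 13.9 kcal/mol at ωB97M-V/def2-TZVP. The blind forecast of 15.0 kcal/mol for the barrier in electronic energy above the reactant at its lowest located minimum at ωB97M-V/def2-TZVP//B3LYP-D3(BJ)/def2-SVP in the gas phase came out 1.1 kcal/mol too high, which counts as a hit.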